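For `COc1ccc(/[CH:7]=[CH:2]\[CH2:3][SiH3:5])cc1>>COc1ccc([C@@H:7]([CH:2]=[CH2:3])[SiH3:5])cc1`, which bonds change between the labelled atoms, and what does each reacting atom bear on either side of the arrow? In the reactant `COc1ccc(/[CH:7]=[CH:2]\[CH2:3][SiH3:5])cc1`, the silyl group, Si5 with its three hydrogens, sits on the methylene carbon C3, which also bears two hydrogens. Next to C3 stands C2, which bears one hydrogen and is joined to C7 by the drawn double bond. C7 bears one hydrogen and a benzene ring, and that ring carries a methoxy group para to C7. The double bond is drawn Z, with the benzene ring and C3 on the same side of it. As drawn, from left to right, this step is a 1,3-silyl shift of an allylsilane.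

Both sides of the arrow hold the same atoms: nothing enters and nothing leaves. The silicon atom starts on C3 and ends on C7, with C2 lying between these two carbons in the chain. Si5-C7 forms and Si5-C3 breaks in the same step. C3-C2 rises to a double bond, and C2-C7 drops to a single bond. The silyl group keeps its three hydrogens, and the methoxy-bearing ring stays attached to C7 throughout. In the product `[CH2:3]=[CH:2][C@@H:7]([SiH3:5])c1ccc(OC)cc1`, the new silicon-carbon bond makes C7 a stereocentre, drawn with one defined configuration and bearing Si5, a hydrogen, the benzene ring and C2. The new double bond joins C2 to C3, which is now a methylene end with its two hydrogens. Barriers from the reactant at its lowest located minimum, in electronic energy, in the gas phase, on geometries optimised at B3LYP-D3(BJ)/def2-SVP. From B3LYP-D3(BJ)/def2-SVP to B3LYP-D3(BJ)/def2-TZVP this step's barrier goes from 49.0 kcal/mol to 47.6 kcal/mol: by -1.4 kcal/mol. Eight of ten of the 138 steps of its class computed alike show a move between -1.6 kcal/mol and -0.9 kcal/mol, with a median of -1.3 kcal/mol: this step lies inside that span. A next step of this class computed alike: its barrier at B3LYP-D3(BJ)/def2-SVP plus the class's median, give or take 0.4 kcal/mol, is what to expect at B3LYP-D3(BJ)/def2-TZVP: it held in eight of ten or more of these steps. For this step too the sum came within the allowance: 47.7 kcal/mol, 0.1 kcal/mol from its barrier at B3LYP-D3(BJ)/def2-TZVP; with nothing added the two barriers lie 1.4 kcal/mol apart; this step is one of the 138 steps counted.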